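Start with the groups beside the turning bond in `c1(ccccc1CNC(=O)Nc1cc(C(C)(C)C)nn1-c1cccc(C)c1)Sc1c[n:4]2c(n[n:2][c:6]2-[c:1]2[cH:3]ccc(Cl)[c:7]2[OH:5])cc1`, molecule A, and in `[n:11]1c2ccccc2n[c:15]([OH:8])[c:14]1-[c:12]1[cH:10]ccc2C(N(C[c:9]12)C1CCCC1)=O`, molecule B: each bond has a hydroxy group on one flank, a bare ring nitrogen on another, a ring-fusion atom on a third and a hydrogen on the fourth. What kind of step are you looking at? The step, each time, is a biaryl-type turn through the plane. The rings around those flanks differ, though. In molecule A, C6 sits in a five-membered ring holding three nitrogens, and C1 belongs to a benzene ring that also carries a chlorine; the hydroxy group and the bare nitrogen stand on opposite rings. In molecule B, both rings at the bond are six-membered, and the hydroxy group and the bare nitrogen share the ring of C14. The neural network potential OrbMol v2 supplied both energies and geometries. Take molecule A first and read its surroundings atom by atom. Around C1-C6 of molecule A, C7 bears a hydroxy group, C3 bears a hydrogen, N4 belongs to a fused ring and N2 is bare. Who meets whom on the way through? In the flat form of molecule A C7 lines up with N2, and C3 with N4. How far do the rings swing? The twist of one ring against the other of molecule A goes from about 55° at the outset to 2° at the top and to about 60° at the finish. At the top, where C7 of molecule A meets N2, O5···N2 is down to 2.62 Å. The potential imitates ωB97M-V/def2-TZVPD. Now move to molecule B, where C12 sits on a benzene ring fused to a five-membered ring containing a carbonyl group. Around C14-C12 of molecule B, C15 bears a hydroxy group, N11 is bare, C9 belongs to a fused ring and C10 bears a hydrogen. Which atoms pass each other here? Going through the plane brings C15 of molecule B past C10 and N11 past C9. What angle does this pair travel? The twist of one ring against the other of molecule B moves from about 35° through 0° at the top to about 35°. On the edge where C15 of molecule B faces C10, the closest contact at the top is O8···H10 at 2.09 Å. Gas-phase electronic energy is meant, counted from the starting form. What does each climb cost you? The calculation gives a barrier of 7.3 kcal/mol for molecule A and a 1.0 kcal/mol barrier for molecule B. A single starting conformer stands behind each barrier. The end minus the start of molecule A comes to 0.4 kcal/mol, and the two count as level. The end minus the start of molecule B is 0.0 kcal/mol, too little to call one the lower. One transition state was found in each molecule, and others may exist. Now set the pair side by side. From molecule B to molecule A the barrier goes up by 6.3 kcal/mol. Look past the turning bond as well: molecule A carries a sulfur bridge, a urea link and a pyrazole ring, while molecule B carries a cyclopentyl ring on its amide nitrogen. The molecules differ in more than the groups beside the axis.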